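`CC[N:3](C)[O:2][C:7](C)(C)C`

C7-N3 has to form and C7-O2 has to break, in `CC[N:3](C)[O:2][C:7](C)(C)C>>CC[N+:3](C)([O-:2])[C:7](C)(C)C`.

The steps classed with this one are steps that start from one molecule, taken from two public data sets and computed anew; they share one pattern of bonds with it: a carbon-nitrogen bond forms and a carbon-oxygen bond breaks. The class takes in which changing bonds share an atom and leaves out all else in a structure; in size the members go up to 10 non-hydrogen atoms.

The reactant is an open-chain hydroxylamine ether with nine non-hydrogen atoms and no formal charge anywhere. N3 carries three single bonds: one to a methyl group, one to the methylene end of an ethyl group, and one to O2. With those three bonds and no charge, N3 has a lone pair. O2 has two single bonds, one to N3 and one to C7. C7 is the quaternary centre of a tert-butyl group: its four neighbours are three methyl carbons and O2, and it bears no hydrogen. The reacting atoms are directly connected in the chain N3-O2-C7 as drawn, and the two changing bonds share C7. One molecule does everything here, with no second partner: the tert-butyl group changes its point of attachment from oxygen to nitrogen.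

The product is an amine oxide, and what is new in it is the C7-N3 bond. N3 now bears four groups, namely methyl, ethyl, tert-butyl and O2, and carries a formal positive charge. O2 is now bonded to N3 alone and carries a formal negative charge. These two charges stand on neighbouring atoms, and the molecule as a whole is neutral.

The two barriers are taken from the minimum at the reactant end of the path; one level serves throughout, B3LYP-D3(BJ)/def2-SVP, for geometries and harmonic frequencies too; free energies are for an ideal gas at 1 atm, 298.15 K; in this class one molecule passes through the saddle point. A Gibbs free energy of activation adds to the electronic barrier the changes in zero-point energy, thermal enthalpy and, times minus the temperature, entropy. -1.9 kcal/mol: that is the correction of this step, whose barrier is 73.1 kcal/mol in electronic energy and 71.2 kcal/mol in free energy. Among 111 steps of this class the correction runs from -2.4 kcal/mol to -0.5 kcal/mol in four cases of five, with -1.6 kcal/mol as its median; the step told here lies inside that range. For a further step of the class: its electronic barrier less 1.6 kcal/mol, margin 1.1 kcal/mol: enough in at least four of five counted steps. Here: 71.5 kcal/mol with the median correction, 71.2 kcal/mol by the calculation: 0.3 kcal/mol apart, inside the margin.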